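This step, `C=[C:1]1O[CH:4]=[CH:8][N:7]1N>>C=[C:1]1O[CH:4]1/[CH:8]=[N:7]/N`, has a methylene group double-bonded to C1, an amino group on N7, and one hydrogen each on C4 and C8. The steps of its class are taken from two public data sets and computed anew: those in which the same pattern of bonds between the same elements forms, breaks and changes in order. The reactant is a five-membered ring that runs through C1, the ring oxygen, C4, C8 and N7. C1 stands between the ring oxygen and N7, and its third neighbour is the exocyclic methylene carbon, so it carries no hydrogen. C4 and C8 are joined by the one double bond inside the ring; C4 is also bonded to the ring oxygen, and C8 to N7. N7 has three neighbours: C1, C8 and the nitrogen of the amino group. Reactant and product are isomers, and neither carries a formal charge. In the reactant, C1 and C4 are linked through the ring oxygen, which takes part in none of the bond changes. One bond forms and one breaks: C1-C4 forms and N7-C1 breaks, so C1 exchanges N7 for C4 as a neighbour. In the same step, N7-C8 rises to a double bond and C4-C8 drops to a single bond. At the saddle point, the reacting atoms C1, C4, C8 and N7 form a ring of four atoms. The product holds a new three-membered ring of C1, the ring oxygen and C4, with the methylene group still on C1. C4 now bears a side chain in which C8 is double-bonded to N7, and N7 keeps its amino group. Geometries from B3LYP-D3(BJ)/def2-SVP; on them electronic energies in the gas phase, barriers from the minimum at the reactant end of the path. This step's barrier is 76.7 kcal/mol at B3LYP/def2-SVP and 77.5 kcal/mol at B3LYP-D3(BJ)/def2-SVP: it moves by +0.8 kcal/mol. In its class, 196 steps computed alike, the same change comes to -0.1 kcal/mol in the median and to between -1.3 kcal/mol and +0.7 kcal/mol in eight of ten: this step lies over the upper end of that span. A small median move, -0.1 kcal/mol: what counts on a next step of this class computed alike is the allowance, 1.2 kcal/mol around the barrier at B3LYP/def2-SVP with the median added: it held in eight of ten or more of these steps. On this step itself 76.7 kcal/mol with the median added gives 76.6 kcal/mol, 0.9 kcal/mol from the 77.5 kcal/mol at B3LYP-D3(BJ)/def2-SVP: within that allowance; the allowance is the longer of the span's two sides, so a step beyond the span's nearer end can still lie within the allowance; with nothing added the two barriers lie 0.8 kcal/mol apart; this step is one of the 196 steps counted.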